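Student: Which bonds have to be made and broken to get across `c1coc(C[C:3](Cc2ncco2)=[O+:8][O-:7])n1>>c1coc(C[C:3]2(Cc3ncco3)[O:7][O:8]2)n1`, and what does each side look like?

Tutor: The one bond to be made is C3-O7; none has to be broken whole, and C3-O8 drops to a single bond. The step drawn here, read from left to right, is a closure of a carbonyl oxide to a dioxirane. Take the left side first. The reactant carries its formal charges on two neighbouring oxygens: O8, the oxygen joined to C3 by the double bond, has a formal positive charge, and O7, the terminal oxygen, has a formal negative charge. The molecule as a whole is neutral. C3 has three bonded neighbours there. Its two carbon substituents are identical, each a methylene group that leads to an oxazole ring, attached through the ring carbon lying between the ring oxygen and the ring nitrogen. Each oxazole is a five-membered ring of one oxygen, one nitrogen and three carbons. The right side is the dioxirane, an isomer of the reactant. Its new ring has three members, one carbon and two oxygens. C3 has four bonded neighbours here, and neither O7 nor O8 bears a formal charge.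

The two reaction energies told here are taken between the reactant and the product, each at its lowest located minimum, as the product side's energy less the reactant side's; in this class one molecule becomes another; geometries, harmonic frequencies and energies are all computed at B3LYP-D3(BJ)/def2-SVP in the gas phase. In electronic energy the reaction energy is -19.3 kcal/mol, with zero-point energy -18.6 kcal/mol: this step's correction comes to +0.7 kcal/mol. Zero-point energy is what vibrations hold even at absolute zero, and the correction is its change from the reactant side to the product side; no molecule is gained or lost here, so the correction reflects stiffer or softer vibrations, not more or fewer of them. For the 17,607 computed steps of whatever class in which one molecule becomes another, the largest with 26 non-hydrogen atoms, the corrections have 0.0 kcal/mol as their median, and four in five of them lie from -0.9 kcal/mol to +1.9 kcal/mol; a step of an unknown class can go by the rule by the count of molecules: its electronic reaction energy alone, with a margin of 1.9 kcal/mol. Taken by itself, this class has 32 counted steps with a median correction of +0.6 kcal/mol, and +0.3 kcal/mol to +0.8 kcal/mol holds four in five; this step lies inside that range. The class's own rule puts the reaction energy with zero-point energy of a further step of the class at its electronic reaction energy plus 0.6 kcal/mol, margin 0.3 kcal/mol, and at least four in five of the counted corrections lie that near the median; it is the correction's spread that the margin measures: how accurate the reaction energy is at this level is another matter. This step by the count of molecules: -19.3 kcal/mol unchanged, against -18.6 kcal/mol from the calculation, a gap of 0.7 kcal/mol, inside the count's margin of 1.9 kcal/mol. The class's rule yields -19.3 kcal/mol plus 0.6 kcal/mol, that is -18.7 kcal/mol, and leaves 0.1 kcal/mol to the computed -18.6 kcal/mol: inside the class's margin of 0.3 kcal/mol; on this step the class's rule is the closer of the two.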